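The first thought a forecaster would have on seeing `CC(=O)c1ccc(-c2cccc[c:1]2[N+:2]#[C-:4])cc1>>CC(=O)c1ccc(-c2cccc[c:1]2[C:4]#[N:2])cc1` would be of a swing: the diatomic unit should turn about the ring carbon C1, and its carbon-nitrogen triple bond should stay intact throughout. As drawn, from left to right, this step is a rearrangement of an isocyanide to a nitrile. As drawn, C1 is a ring carbon that bears N2, and N2 is triple-bonded to the terminal C4. N2 carries the positive formal charge and C4 the negative one. The second ring sits on the ring carbon next to C1, and it bears an acetyl group para to the link between the rings. The C1-N2 bond breaks and the C1-C4 bond forms.

The forecaster reasoned that the step should release much energy, since the nitrile would have a much stronger carbon-carbon sigma bond and a more favourable spread of charge. The forecaster argued that a barrier would remain because C1 would have to bind the side-on unit with its old bond to N2 largely broken. The forecaster judged that the pi system of the ring should help somewhat by interacting with the side-on unit. The para acetyl group was thought to be a weak acceptor on a remote ring that would leave the picture unchanged. The forecaster inferred a single figure for the barrier from these considerations. At the transition state the forecaster expected C1-C4 to be still long. It expected C1-N2 to be considerably stretched already, with C1 roughly equidistant from C4 and N2. The strong release of energy should make the transition state resemble the reactant more than the product, and the forecaster therefore judged it early.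

The computed energies come next. The level is ωB97M-V/def2-TZVP//B3LYP-D3(BJ)/def2-SVP in the gas phase and the energies are given in electronic energy, unless something else is named; a barrier is counted from the reactant at its lowest located minimum. Between the two ends of the step the calculation places a reaction energy of -20.0 kcal/mol in electronic energy between the separate, relaxed molecules of the two sides at ωB97M-V/def2-TZVP//B3LYP-D3(BJ)/def2-SVP in the gas phase. For the crossing itself it gives a barrier in electronic energy above the reactant at its lowest located minimum at ωB97M-V/def2-TZVP//B3LYP-D3(BJ)/def2-SVP in the gas phase that comes to 37.3 kcal/mol. The blind forecast of 37.0 kcal/mol for the barrier in electronic energy above the reactant at its lowest located minimum at ωB97M-V/def2-TZVP//B3LYP-D3(BJ)/def2-SVP in the gas phase came out 0.3 kcal/mol too low, which counts as a hit.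

Turning to the geometry, the optimised path starts from C1-N2 at 1.38 Å at the reactant end of the path. The structure at the transition state has C1-N2 at 1.78 Å at the transition state, and the forecast of 1.80 Å for C1-N2 came out 0.02 Å too long, which counts as a hit. On the other bond, the path ends with C1-C4 at 1.44 Å at the product end of the path. The computed transition state shows C1-C4 at 1.64 Å at the transition state. The forecast of 1.85 Å for C1-C4 came out 0.21 Å too long.

The electronic side of the step needs its terms defined. By bond order is meant the Wiberg bond order in the IAO basis, by charge the IAO charge, at B3LYP-D3(BJ)/def2-SVP. The atoms of the reacting unit begin with a charge of 0.08 e on C1 at the reactant end of the path and go on to a charge of 0.09 e on C1 at the transition state. Nitrogen carries a charge of -0.10 e on N2 at the reactant end of the path and then a charge of -0.17 e on N2 at the transition state. The terminal carbon has a charge of -0.07 e on C4 at the reactant end of the path and a charge of -0.07 e on C4 at the transition state. The bonds themselves appear as a bond order of 0.69 for C1-C4 and a bond order of 0.45 for C1-N2. C1-C4 has covered 62% of the way to its product bond order, and C1-N2 has covered 59% of the way to its product bond order. The two forming and breaking bonds have made 61% of their change in bond order on average, with a synchronicity of 0.98 at the transition state. Along the path the bonds change in one stage. The blind forecast that the transition state would be early does not hold: this is a late transition state.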